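I need one bond made and one broken in `CCC[SiH2:9][N:1](C)[C:4](C)=[O:7]>>CCC[SiH2:9][O:7]/[C:4](C)=[N:1]/C`: Si9-O7 forms and Si9-N1 breaks. That is my starting point. Si9 carries a propyl chain and two hydrogens, and those stay with it. On the left Si9 is bound to N1. N1 also holds a methyl group and C4, and C4 holds a methyl group and a double bond to O7. On the right Si9 is bound to O7. N1 keeps its methyl group and C4 keeps its own. The rest of the drawing changes as well. N1-C4 rises to a double bond. C4-O7 drops to a single bond. The step drawn here, read from left to right, is a 1,3-shift of a silyl group from nitrogen to oxygen.

I take the saddle point between these two minima as optimised at B3LYP-D3(BJ)/def2-SVP, and the minima come from the same optimisation. Every other level here is a single point on those structures. That leaves me with open questions. How high is the barrier at the level of the optimisation? What does ωB97X-D/def2-SVP do to it? What does ωB97X-D/def2-TZVP do to it? And what is the reaction energy at each level?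

I need a convention before I touch any energy. The level is B3LYP-D3(BJ)/def2-SVP in the gas phase, the energies are given in electronic energy and a barrier is counted from the reactant at its lowest located minimum, unless something else is named.

I go through the levels by name, and the shifts come first. ωB97X-D/def2-SVP is my next stop, with the basis set of the optimisation. Set against B3LYP-D3(BJ)/def2-SVP, ωB97X-D/def2-SVP//B3LYP-D3(BJ)/def2-SVP moves the barrier, counted from the reactant at its lowest located minimum, by 0.0 kcal/mol: the two values count as about the same; both barriers are in electronic energy in the gas phase. Now I change the basis set. Set against B3LYP-D3(BJ)/def2-SVP, ωB97X-D/def2-TZVP//B3LYP-D3(BJ)/def2-SVP moves the barrier, counted from the reactant at its lowest located minimum, by 0.8 kcal/mol: the two values count as about the same; both barriers are in electronic energy in the gas phase.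

The shifts are settled, so I turn to the barriers themselves, in the same order of levels. On the geometries optimised at B3LYP-D3(BJ)/def2-SVP, the saddle point's and those of the minima on both sides, the barrier in electronic energy above the reactant at its lowest located minimum in the gas phase comes to 14.9 kcal/mol at B3LYP-D3(BJ)/def2-SVP, 14.9 kcal/mol at ωB97X-D/def2-SVP and 14.1 kcal/mol at ωB97X-D/def2-TZVP.

One question is still open: how the two ends of the path, `CCC[SiH2]N(C)C(C)=O` and `CCC[SiH2]O/C(C)=N/C`, stand against each other. I keep the same order of levels. For the starting level, the calculation gives a 5.6 kcal/mol reaction energy at B3LYP-D3(BJ)/def2-SVP in the gas phase, in electronic energy, between the reactant and the product, each at its lowest located minimum. The next level in my order yields a 7.2 kcal/mol reaction energy at ωB97X-D/def2-SVP//B3LYP-D3(BJ)/def2-SVP in the gas phase, in electronic energy, between the reactant and the product, each at its lowest located minimum. I end with a 5.4 kcal/mol reaction energy at ωB97X-D/def2-TZVP//B3LYP-D3(BJ)/def2-SVP in the gas phase, in electronic energy, between the reactant and the product, each at its lowest located minimum.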